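Which bonds have to be made here, and which broken? You can read them off the reaction: `[F:5][C:7][F:6].COC(C)(C)[C:3]#[CH:1]>>COC(C)(C)[C:3]1=[CH:1][C:7]1([F:5])[F:6]`. As drawn, from left to right, this step is an addition of a singlet carbene to an alkyne (a cyclopropene forms). Two bonds form, C7-C1 and C7-C3, and none breaks. What is the first molecule? It is difluorocarbene, `[F:5][C:7][F:6]`: a neutral carbon, C7, that carries F5 and F6 and has only those two bonds as drawn. And the second? It is the alkyne `[CH:1]#[C:3]C(C)(C)OC`, with C1 at its terminal end bearing one hydrogen and C3 as its inner carbon. Look beyond C3 and you find a carbon that bears two methyl groups and a methoxy group. What do you see in the product? In `COC(C)(C)[C:3]1=[CH:1][C:7]1([F:5])[F:6]`, C1, C3 and C7 make a three-membered ring. You will notice that C1-C3 is drawn triple in the alkyne and double in that ring. C7 is the saturated ring carbon, with both fluorines on it. All barriers rest on electronic energies from B3LYP-D3(BJ)/def2-SVP; nothing was optimised in a solvent model: the gas-phase geometries are kept, and the energy in such a model is computed on them as they are; the zero of every barrier is the separated molecules. The barrier of this step is 6.2 kcal/mol in a conductor-like polarizable continuum model of acetonitrile, 4.1 kcal/mol in the SMD (solvation model based on density) continuum model of acetonitrile, a shift of -2.1 kcal/mol with the change of model. Across the 105 steps counted in this class, this change of model moves the barrier by -1.9 kcal/mol in the median; -2.2 kcal/mol to -1.3 kcal/mol covers eight of ten steps; this step belongs to those counted and lies within that span. If a further step of this class is in question, take 1.9 kcal/mol off its barrier in the conductor-like model of acetonitrile to estimate the one in the SMD model of acetonitrile; the margin that goes with the estimate is 0.6 kcal/mol, the farthest that the span runs from its median; such a margin leaves each model's own error aside. This step's barrier by the rule is 6.2 kcal/mol less 1.9 kcal/mol, which is 4.3 kcal/mol; the calculation in the SMD model of acetonitrile gives 4.1 kcal/mol, a distance of 0.2 kcal/mol, inside the margin; the barrier in the conductor-like model of acetonitrile, left as it is, lies 2.1 kcal/mol from the value computed in the SMD model of acetonitrile. On the same geometries the more reliable ωB97M-V/def2-TZVP puts this step's gas-phase barrier 7.1 kcal/mol higher than B3LYP-D3(BJ)/def2-SVP does.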